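`COc1ccc(C)cc1-c1cn2c(C)nnc2[c:1]([NH:2][C:3](C)=[O:5])[cH:6]1`

A: On C3 sit O5 and a methyl group; on N2 sit H2 and C1, a ring carbon of the fused bicycle.

B: Here is the whole molecule: `COc1ccc(C)cc1-c1cn2c(C)nnc2[c:1]([NH:2][C:3](C)=[O:5])[cH:6]1`

B: What turns?

A: The step is a turn around the bond from carbon to nitrogen of an N-aryl amide.

B: And the groups on N2?

A: C1 and H2 trade places: C1 is on the side of O5 before the turn, H2 after the turn.

B: What supplied the numbers?

A: The origin of both geometries and energies is OrbMol v2, which is a neural network potential.

B: First, the blind forecast.

A: The forecaster took C3-N2 for a partial double bond, with the lone pair on N2 donating into the carbonyl, and judged that breaking this donation set most of the barrier. The start seemed especially comfortable to the forecaster: H2 pointed toward the triazole nitrogen next to the ring junction, O5 lay close to the hydrogen on C6, and the amide could stay nearly coplanar with the electron-poor bicycle. The forecaster reasoned that the end lost the contact between O5 and that hydrogen and pressed the acetyl methyl against the ring, probably forcing some twist, though H2 might keep part of its attraction to the triazole nitrogen. The end was therefore placed above the start, somewhat further than for a plain anilide. For the barrier the forecaster began from a simple anilide in the gas phase, then let two effects roughly cancel: the electron-poor ring competed for the lone pair on N2 and lowered the barrier, whereas the extra comfort of the start raised it. At the saddle the forecaster pictured N2 pyramidalising and losing its donation, with C3-N2 stretching.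

B: And the calculation?

A: Gas-phase electronic energy is meant, measured from the starting form. The calculation finds a 17.6 kcal/mol barrier. One starting conformer stands behind the barrier.

B: How did the forecast fare?

A: The forecast of 16.0 kcal/mol for the barrier proved 1.6 kcal/mol too low.

B: And the far end?

A: The step ends 7.1 kcal/mol above its start. The profile also holds a return barrier of 10.5 kcal/mol. The guess of 4.5 kcal/mol for end minus start was 2.6 kcal/mol too low.

B: What does the axis do?

A: At the transition state C3-N2 reads 1.47 Å; it is 1.37 Å before the turn and 1.38 Å after the turn. The guess for the axis at the saddle point, 1.44 Å, ended up 0.03 Å too short.

B: And the carbonyl?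

A: At the saddle point C3-O5 comes to 1.20 Å; it is 1.21 Å before the turn and 1.21 Å after the turn.

B: What happens at N2?

A: The angle sum at N2 reads about 335° at the transition state, against 360° before the turn and 359° after the turn. At the saddle point both groups on N2 lean toward O5, one on each face of the carbonyl plane.

B: Which torsion angles trace the turn?

A: The torsion angle O5-C3-N2-H2 reads 59° at the saddle point, against about 180° before the turn and about 10° after the turn. The torsion angle O5-C3-N2-C1 goes from about 0° through -67° at the transition state to about 175°.

B: Does anything else move?

A: C1-N2 turns as well on the way. Before the turn the twist about C1-N2 (zero when flat) is about 5°, at the transition state about 40°, after the turn about 55°.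

B: What stands behind these energies?

A: The potential aims to copy ωB97M-V in def2-TZVPD.

B: Is there another way round?

A: Only one of the two ways over the top was calculated.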